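`C/[C:4](=C/N)[O:1][C:7](=O)[NH:5]C`

C4 carries a methyl group and, through a carbon-carbon double bond, a neighbouring carbon with an amino group; O1 joins C4 to the carbonyl carbon C7, and C7 also holds N5, which bears a methyl group and one hydrogen: `C/[C:4](=C/N)[O:1][C:7](=O)[NH:5]C>>C/[C:4](=C/N)[NH:5]C.O=[C:7]=[O:1]`. This step is classed by the bonds that change in it: a carbon-nitrogen bond forms, a carbon-nitrogen bond breaks, a carbon-oxygen bond breaks and a carbon-oxygen single bond becomes a double bond; the other members are steps that start from one molecule, taken from two public data sets and computed anew, that share this pattern. For the class it counts which bonds change and which of them share an atom, nothing else in the molecule; no member has more than 10 non-hydrogen atoms. The starting molecule is a carbamate whose single-bonded oxygen O1 stands on an alkene carbon. Two bonds around the carbamate carbon take part, along with two more at C4. N5 has to leave C7 and attach to C4, so the C7-N5 bond breaks and the new N5-C4 bond forms. O1 parts from C4 as the C4-O1 bond breaks, and C7-O1 rises to a double bond. At the saddle point the reacting atoms C4, O1, C7 and N5 form a ring of four atoms. One molecule becomes two. The first is carbon dioxide, `O=[C:7]=[O:1]`, made up of C7, O1 and the carbonyl oxygen. The second, `C[NH:5]/[C:4](C)=C\N`, is an alkene with nitrogen at both ends: C4 now bears the methylamino nitrogen N5 in place of O1. On geometries from B3LYP-D3(BJ)/def2-SVP throughout: electronic energies in the gas phase, with barriers from the minimum at the reactant end of the path. -0.8 kcal/mol: by so much this step's barrier moves from B3LYP/def2-SVP, 58.9 kcal/mol, to B3LYP-D3(BJ)/def2-SVP, 58.1 kcal/mol. In its class, 128 steps computed alike, the same change comes to -0.9 kcal/mol in the median and to between -2.0 kcal/mol and -0.4 kcal/mol in eight of ten: this step lies inside that span. The class's median move, -0.9 kcal/mol, is smaller than the allowance: on a next step of this class computed alike it is the allowance that counts: 1.1 kcal/mol around the barrier at B3LYP/def2-SVP with the median added, as in eight of ten or more of these steps. With nothing added this step's barriers at B3LYP/def2-SVP and at B3LYP-D3(BJ)/def2-SVP lie 0.8 kcal/mol apart; adding the median gives 58.0 kcal/mol and leaves 0.1 kcal/mol: within the allowance. The 128 steps counted include this step.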